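The forecaster had the drawn structures, the list of bonds that change, and the name of the method. It had no energy, no distance and no geometry of the saddle point. The reactant is `N#CCC(N)=O`, with labels `N#C[CH2:8][C:2](=[O:1])[NH2:3]`. C8 carries the cyano group and H8, and it is joined to the carbonyl carbon C2. C2 bears O1 and the amide nitrogen N3, which holds H3.

What has to happen? C8-H8 breaks and N3-H3 breaks, and H3-H8 forms, so a molecule of dihydrogen leaves. O1-C8 forms and closes a ring of three atoms, O1, C2 and C8. In the drawn product `[H]/[N:3]=[C:2]1\[O:1][C@H:8]1C#N`, C2-O1 drops to a single bond and N3-C2 rises to a double bond. The reacting atoms make a ring of six at the transition state.

How high did the forecaster think the climb would be? The forecaster reasoned that two strong bonds to hydrogen must be given up in one motion. It reasoned that the payback would be poor, since the new carbon-oxygen bond would sit in a very small ring and the stabilization of the amide would be gone. The forecaster held that the cyano group should help only slightly. It expected a very large activation energy for an elimination of this kind.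

Where did it place the saddle point? The forecaster judged that the product should lie high above the reactant, and it inferred that the transition state should look like the product. It expected both bonds to hydrogen to be stretched there. It expected the carbon-hydrogen bond to be stretched more than the nitrogen-hydrogen bond, because it thought the carbon end the softer one.

Now the geometry from the calculation. The reactant minimum has a C8-H8 distance of 1.10 Å at the reactant end of the path and an N3-H3 distance of 1.01 Å. The saddle point shows lengths of 0.89 Å for H3-H8 and 2.03 Å for O1-C8 and 1.83 Å for C8-H8 and 1.60 Å for N3-H3 at the transition state. On the product side the calculation gives an H3-H8 distance of 0.76 Å at the product end of the path and an O1-C8 distance of 1.50 Å. The saddle point has a single imaginary frequency of 1142i cm-1. Which stretches carry that mode? In the calculation, of the stretching of the four forming and breaking bonds in the imaginary mode, C8-H8 makes up 41%, and of the stretching of the four forming and breaking bonds in the imaginary mode, N3-H3 makes up 43%. For the ring closure, of the stretching of the four forming and breaking bonds in the imaginary mode, O1-C8 makes up 2%.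

How far has each bond come? A word on the measures: the bond orders are of Wiberg's kind, in the IAO basis and the charges are IAO charges, at B3LYP-D3(BJ)/def2-SVP. For the two breaking bonds, the bond order of C8-H8 at the transition state, 0.22, and that of N3-H3, 0.24, are about the same. For the two forming bonds, the bond order of O1-C8 at the transition state, 0.39, is smaller than that of H3-H8, 0.62. As the calculation has it, the four forming and breaking bonds have made 63% of their change in bond order on average at the transition state. On the sequence, along the path C8-H8 changes before O1-C8, and along the path O1-C8 lags behind N3-H3. The calculation also finds that the path has a single stage.

What do the charges on the two hydrogens do? The calculation starts with H8 with a charge of 0.19 e at the reactant end of the path and H3 with a charge of 0.28 e. The saddle point has H8 with a charge of -0.08 e at the transition state and H3 with a charge of 0.15 e.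

Then the energies, for which a convention is needed: barriers are counted from the minimum at the reactant end of the path; unless something else is named they are given in electronic energy, in the gas phase, at ωB97M-V/def2-TZVP//B3LYP-D3(BJ)/def2-SVP. The calculation gives a reaction energy of 82.0 kcal/mol in electronic energy between the minima at the two ends of the path at ωB97M-V/def2-TZVP//B3LYP-D3(BJ)/def2-SVP in the gas phase. Across the three methods, the same saddle point gives a barrier in electronic energy above the minimum at the reactant end of the path in the gas phase of 114.3 kcal/mol at B3LYP-D3(BJ)/def2-SVP, 125.7 kcal/mol at M06-2X/def2-TZVP and 122.6 kcal/mol at ωB97M-V/def2-TZVP.

The verdicts come guess by guess. On the height of the climb: the blind forecast of 96.0 kcal/mol for the barrier in electronic energy above the minimum at the reactant end of the path at ωB97M-V/def2-TZVP//B3LYP-D3(BJ)/def2-SVP in the gas phase came out 26.6 kcal/mol too low. On the place of the saddle point: the blind forecast that the transition state would be late holds: the saddle point is late. On the bond from carbon to hydrogen: the blind forecast of 1.52 Å for C8-H8 at the transition state came out 0.31 Å too short. On the bond from nitrogen to hydrogen: the forecast of 1.38 Å for N3-H3 came out 0.22 Å too short.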